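On seeing the two structures, the forecaster thought of a concerted cyclic group transfer of the ene type, run in a retro sense. Partner A is `[NH2:5][CH2:9][CH2:7]O`, which bears H5, N5, C7 and C9, and partner B is `C/[N:1]=[N:8]/N`, which bears N1 and N8. In partner A, N5 carries H5 and is joined to C9, C9 is joined to C7, and C7 bears the hydroxyl group. In partner B, N1 bears the methyl group and is double-bonded to N8, which bears the amino group. Two new bonds are required, H5-N8 and C7-N1, and two old ones are lost, N5-H5 and C7-C9. N8-N1 drops to a single bond and C9-N5 rises to a double bond. At the transition state the reacting atoms form a ring of six atoms: H5, N5, C9, C7, N1 and N8. The product from partner B carries the hydroxymethyl group on N1 and the former H5 on N8, while C9 and N5 leave as a separate molecule.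

The forecaster reasoned that a carbon-carbon single bond must break with no existing pi bond to lend assistance. That cost was expected to push the barrier above those of ordinary ene reactions. Some help should come from the lone pair on N5, which would build the new pi bond as C7-C9 lengthens. The oxygen on C7 should stabilise the carbon fragment migrating to N1. The amino group on N8 should make N8 a reasonable acceptor of hydrogen, and N1 should be a reasonable receiver of carbon. The forecaster reasoned that the balance of bonds broken and formed was close to even, so that the transition state should be central. The forecaster pictured C7-C9 stretched at that point, and H5 was expected to sit nearer N8 than a loose contact yet beyond a normal bond. It guessed one value for the barrier and one length each for H5-N8 and C7-C9.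

The calculation locates a saddle point with a single imaginary frequency of 1283i cm-1, and the path runs in one stage. H5-N8 makes up 51% of the stretching of the four forming and breaking bonds in the imaginary mode, and N5-H5 makes up 48% of the stretching of the four forming and breaking bonds in the imaginary mode. Now the energies. Energies are given in electronic energy at ωB97M-V/def2-TZVP//B3LYP-D3(BJ)/def2-SVP in the gas phase, unless something else is named, and a barrier is counted from the separated molecules. Between its two sides the step carries a reaction energy in electronic energy between the separate, relaxed molecules of the two sides at ωB97M-V/def2-TZVP//B3LYP-D3(BJ)/def2-SVP in the gas phase that comes to 26.8 kcal/mol. With the saddle point and the minima on both sides kept as optimised at B3LYP-D3(BJ)/def2-SVP, the barrier in electronic energy above the separated molecules in the gas phase comes to 82.9 kcal/mol at B3LYP-D3(BJ)/def2-SVP, 96.1 kcal/mol at M06-2X/def2-TZVP and 99.0 kcal/mol at ωB97M-V/def2-TZVP. The blind forecast of 45.0 kcal/mol for the barrier in electronic energy above the separated molecules at ωB97M-V/def2-TZVP//B3LYP-D3(BJ)/def2-SVP in the gas phase was 54.0 kcal/mol too low. The climb can also be divided between the partners. The 104.8 kcal/mol of electronic energy to distort partner A, the 5.6 kcal/mol of electronic energy to distort partner B and the electronic interaction energy of -27.5 kcal/mol between them add up to the barrier of 82.9 kcal/mol in electronic energy above the separated molecules at B3LYP-D3(BJ)/def2-SVP in the gas phase.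

Next, the geometry of the ring. For the moving hydrogen, the optimised structures have N5-H5 measuring 1.02 Å at the reactant end of the path and N5-H5 measuring 1.26 Å at the transition state. On the receiving side the path has H5-N8 measuring 1.03 Å at the product end of the path and H5-N8 measuring 1.29 Å at the transition state. The forecast of 1.30 Å for H5-N8 was 0.01 Å too long, which counts as a hit. The bond that joins the two carbons shows C7-C9 measuring 1.53 Å at the reactant end of the path and C7-C9 measuring 2.53 Å at the transition state. The forecast of 2.10 Å for C7-C9 was 0.43 Å too short. The other new bond has C7-N1 measuring 2.16 Å and C7-N1 measuring 1.45 Å at the product end of the path.

For the electrons, by bond order is meant the Wiberg bond order in the IAO basis, by charge the IAO charge, at B3LYP-D3(BJ)/def2-SVP. Among the frontier orbitals of the partners, the gap from the HOMO of partner A to the LUMO of partner B at B3LYP-D3(BJ)/def2-SVP, 6.1 eV, is smaller than the gap from the HOMO of partner B to the LUMO of partner A at B3LYP-D3(BJ)/def2-SVP, 7.5 eV. Partner A has given up 0.12 e of charge at the transition state, and partner B has taken up 0.12 e of charge at the transition state. The nitrogen of partner A has N5 with a charge of -0.56 e at the reactant end of the path and N5 with a charge of -0.42 e at the transition state. The nitrogen that takes up H5 has N8 with a charge of -0.04 e at the reactant end of the path and N8 with a charge of -0.11 e at the transition state. The two new bonds come next. The bond order of H5-N8 at the transition state, 0.44, and that of C7-N1, 0.39, are about the same. Of the two old bonds, the bond order of N5-H5 at the transition state, 0.46, is larger than that of C7-C9, 0.29. The remaining bonds of the ring stand with C9-N5 with a bond order of 1.53 at the transition state and N8-N1 with a bond order of 1.42. How far has the change gone? C7-C9 has covered 70% of the way to its product bond order, and C7-C9 is further along than N5-H5 at the transition state. On average the four forming and breaking bonds stand at 52% of their change in bond order at the transition state, with a synchronicity of 0.89 at the transition state. The blind forecast that the transition state would be central holds: this is a central transition state.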